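Take `c1cc(cc(O)c1-c1n[c:6](-[c:9]2[cH:10]cccc2O)[n:3]([n:2]1)-[c:4]1[cH:1]ccc[c:5]1[O:7]C)C(F)(F)F`, molecule A, and walk in from its methyl group: through O7 to C5, then along the benzene ring to C4, whose bond to N3 carries us onto a triazole ring. That bond, N3-C4, is the one you asked about when you wanted to know what it takes for the ring to go round. Now `c1(-c2ccccc2)cc[cH:15][c:12](-[c:18]2[c:17]([n:11]c3ccc(-c4cscc4)cn32)-[c:13]2[c:14](ccc[cH:19]2)[O:20]C)c1`, molecule B, walked the same way: the methyl group, O20, C14, then C13, whose bond to C17 carries us onto the imidazole ring of a fused imidazole and pyridine system. In each the step is the passage of two joined aromatic rings through a common plane. The two axes are alike on one side, a benzene ring with its methoxy group beside the bond, and on the other side each ends in a ring holding nitrogen. They differ in the atom that takes the bond: a ring nitrogen in molecule A, a ring carbon in molecule B. OrbMol v2 (a neural network potential) gave both geometries and energies. Follow molecule A first, atom by atom. Next to the axis of molecule A, N2 is bare, C6 bears an aryl ring, C1 bears a hydrogen and C5 bears a methoxy group. At the top C6 of molecule A faces C1 and N2 faces C5. The twist about N3-C4 of molecule A moves from about 60° through 11° at the top to about 75°. The torsion angle C6-N3-C4-C5 of molecule A is -164° at the top. N3-C4 of molecule A moves from 1.42 Å through 1.44 Å at the top to 1.42 Å. The angle N3-C4-C1 of molecule A stays at 120° throughout. Now see what meets what. Where C6 of molecule A passes C1, the nearest approach is C10···H1 at 2.27 Å. Where N2 of molecule A passes C5, the nearest approach is N2···O7 at 2.53 Å. The ring on C6 is a phenol ring, attached at C9. The group joined through C6-C9 of molecule A turns as well. The measure is gas-phase electronic energy, from the starting minimum. Taken whole, this passage goes over a 14.6 kcal/mol barrier for molecule A. A single starting conformer stands behind each barrier. The step of molecule A ends 1.2 kcal/mol above its start, which leaves a return barrier of molecule A of 13.4 kcal/mol. The potential mimics ωB97M-V/def2-TZVPD. Molecule B reads in the same order. Next to the axis of molecule B, C14 bears a methoxy group, C19 bears a hydrogen, C18 bears an aryl ring and N11 is bare. In the flat form of molecule B C14 lines up with N11, and C19 with C18. The twist about C13-C17 of molecule B is about 85° at the outset, 0° at the top and about 60° at the finish. The dihedral angle C14-C13-C17-C18 of molecule B measures 180° at the top. The angle C13-C17-C18 of molecule B moves from 127° through 127° at the top to 126°. Where C14 of molecule B passes N11, O20···N11 closes to 2.65 Å at the top. Where C19 of molecule B passes C18, H19···C12 closes to 2.31 Å at the top. The ring on C18 is a benzene ring bearing a phenyl group, attached at C12. A turn about C18-C12 of molecule B comes with the motion. Its passage goes over a barrier of 6.2 kcal/mol for molecule B. The end of molecule B lies at 0.5 kcal/mol against the start, which counts as level. Each molecule has one located saddle point here, and more may exist. Set the two side by side. Molecule B passes over a barrier 8.4 kcal/mol lower than that of molecule A. Look again at the drawings: molecule A carries a trifluoromethyl group and hydroxyl groups on its outer rings, where molecule B carries a phenyl ring and a thiophene ring. The molecules differ in more than the groups next to the axis.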